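On seeing `C=[C:1]([CH:5]=O)[C:9](=O)[NH:3]O` and its two products, `C=[C:1]=[C:9]=O` and `O=[CH:5][NH:3]O`, the forecaster pictured a fragmentation in which the formyl carbon C5 is handed from carbon to nitrogen inside a small ring. The drawn structures fix the bookkeeping. C5 is bonded to C1 in the reactant and to N3 in the product. N3 is bonded to the carbonyl carbon C9 in the reactant and is free of it afterwards. C1, C9 and the terminal methylene group stay joined and leave as the cumulated fragment. One bond forms, N3-C5. Two bonds break, C1-C5 and N3-C9. The reacting atoms C1, C5, N3 and C9 make up a ring of four atoms at the transition state.

The forecaster reasoned that the barrier of such a transfer should be raised by the cost of giving up the amide bond and the carbon-carbon bond with no great compensation from the new bond. It thought that the hydroxy group on nitrogen would help N3 to attack, and that the formyl oxygen would make C5 a willing partner, so it expected a barrier short of the extreme. The forecaster judged the cumulated product to be costly to make, and it therefore expected a climb toward the products and a transition state lying late. The forecaster inferred that the breaking C1-C5 bond should be clearly stretched beyond an ordinary single bond. The forming N3-C5 bond was expected to be fairly short, yet still longer than a finished amide bond.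

The geometry comes first in the calculation. The forming bond ends as N3-C5 measuring 1.35 Å at the product end of the path, and the optimised saddle point has N3-C5 measuring 1.52 Å at the transition state. For this distance, the forecast of 1.75 Å for N3-C5 came out 0.23 Å too long. The formyl carbon starts out with C1-C5 measuring 1.48 Å at the reactant end of the path, and at the saddle point the structure shows C1-C5 measuring 2.24 Å at the transition state. The forecast of 1.95 Å for C1-C5 came out 0.29 Å too short. The third bond of the ring goes from N3-C9 measuring 1.36 Å at the reactant end of the path to N3-C9 measuring 1.72 Å at the transition state.

Lengths say where the atoms are; the bond orders say what remains between them. A note on definitions: the bond orders are of Wiberg's kind, in the IAO basis and the charges are IAO charges, at B3LYP-D3(BJ)/def2-SVP. The saddle point carries an N3-C5 bond order of 0.84 at the transition state, and the bond order of C1-C5 at the transition state, 0.28, is smaller than that of N3-C9, 0.56. The bond that stays in the cumulated fragment appears with a C9-C1 bond order of 1.36 at the transition state. Expressed as progress, N3-C5 stands at 66% of its change in bond order, C1-C5 stands at 73% of its change in bond order and N3-C9 stands at 54% of its change in bond order. The analysis also assigns a synchronicity of 0.92 at the transition state, and the path runs in one stage. Averaged over the ring, the three forming and breaking bonds have made 64% of their change in bond order on average at the transition state. On the position of the saddle point along the path, the blind forecast that the transition state would be late holds: this is a late transition state.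

The charges of the two atoms that exchange the formyl group can be set beside their starting values. C1 goes from a charge of -0.09 e on C1 at the reactant end of the path to a charge of -0.22 e on C1 at the transition state. For nitrogen the corresponding pair is a charge of -0.16 e on N3 at the reactant end of the path and a charge of -0.03 e on N3 at the transition state.

There remain the energies, and their convention has to be fixed once: what follows is electronic energy at M06-2X/def2-TZVP on geometries from B3LYP-D3(BJ)/def2-SVP in the gas phase wherever nothing else is named, with each barrier counted from the minimum at the reactant end of the path. Between reactant and the pair of products the calculation finds a reaction energy of 39.4 kcal/mol in electronic energy between the minima at the two ends of the path at M06-2X/def2-TZVP//B3LYP-D3(BJ)/def2-SVP in the gas phase. How far the height of the saddle point depends on the functional can be checked on fixed structures: keeping the structures of the saddle point and of the minima on both sides as B3LYP-D3(BJ)/def2-SVP gave them, the barrier in electronic energy above the minimum at the reactant end of the path in the gas phase is 66.0 kcal/mol at B3LYP-D3(BJ)/def2-SVP, 66.5 kcal/mol at ωB97M-V/def2-TZVP and 66.2 kcal/mol at M06-2X/def2-TZVP. Against that last value, the blind forecast of 45.0 kcal/mol for the barrier in electronic energy above the minimum at the reactant end of the path at M06-2X/def2-TZVP//B3LYP-D3(BJ)/def2-SVP in the gas phase came out 21.2 kcal/mol too low.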